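You have two reactants on the board, `[O:4]=[C:9]1[O:8][C:2](c2ccccc2)=[C:6](C2OCCO2)[C:5]1=[O:10]` and `[O:4]=[C:9]1[O:8][C:2](c2ccccc2)=[C:6](C(=O)C(F)(F)F)[C:5]1=[O:10]`. Each is built on a five-membered ring. Round that ring run C2, C6, C5, C9 and O8. C2 carries a phenyl group, and C5 and C9 carry the carbonyl oxygens O10 and O4. What has been changed? Only the group on C6: a dioxolanyl group in one member, a trifluoroacetyl group in the other. Which bonds must go? Two bonds break, O8-C9 and C9-C5, and C9 leaves with O4 as carbon monoxide. What remains opens into a ketene at C5 and O10, with a benzoyl carbonyl at C2 and O8. The changed group stands on C6, right next to C5, the atom whose bond to C9 breaks.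

What would a chemist make of that with no computer? The forecaster reasoned that the dioxolanyl group would stay a spectator with no pi system to share. It reasoned that the trifluoroacetyl group would act as a strong pi acceptor in conjugation with the ketene taking shape. That acceptor was expected to polarize C9-C5 in the direction the fragmentation needs and to ease the departure of carbon monoxide. The forecaster concluded that the trifluoroacetyl member would have the lower barrier and guessed a size for the gap.

What follows is electronic energy at ωB97M-V/def2-TZVP on geometries from B3LYP-D3(BJ)/def2-SVP in the gas phase wherever nothing else is named, with each barrier counted from the reactant at its lowest located minimum. Take the direction of the effect: the blind forecast that the trifluoroacetyl member would have the lower barrier holds: the barrier in electronic energy above the reactant at its lowest located minimum at ωB97M-V/def2-TZVP//B3LYP-D3(BJ)/def2-SVP in the gas phase for the trifluoroacetyl member, 26.8 kcal/mol, is lower than that for the 1,3-dioxolan-2-yl member, 31.1 kcal/mol. The blind forecast of 2.0 kcal/mol for the gap by which the trifluoroacetyl member would lie below the other, both barriers taken in electronic energy above the reactant at its lowest located minimum at ωB97M-V/def2-TZVP//B3LYP-D3(BJ)/def2-SVP in the gas phase, came out 2.3 kcal/mol too small. In the calculation, the barrier in electronic energy above the reactant at its lowest located minimum at ωB97M-V/def2-TZVP//B3LYP-D3(BJ)/def2-SVP in the gas phase of the trifluoroacetyl member lies 4.3 kcal/mol below that of the 1,3-dioxolan-2-yl member.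

Now look inside the two transition states. The bond orders are of Wiberg's kind, in the IAO basis and the charges are IAO charges, at B3LYP-D3(BJ)/def2-SVP. Start at C5, the neighbour of the changed group. C9-C5 at the transition state of the trifluoroacetyl member, 2.07 Å, is shorter than that bond at the transition state of the 1,3-dioxolan-2-yl member, 2.13 Å. Now the other breaking bond, with the charge on C5 beside it: the two members are about the same in the O8-C9 distance and the charge on C5, all at the transition state. How evenly do the two bonds change? O8-C9 is further along than C9-C5 at the transition state of the trifluoroacetyl member.

What charge sits on O8? The charge on O8 at the transition state of the 1,3-dioxolan-2-yl member, -0.41 e, is more negative than that at the transition state of the trifluoroacetyl member, -0.38 e. And on C9, the atom that leaves? The two members carry a charge of 0.26 e on C9 at the transition state of the 1,3-dioxolan-2-yl member and a charge of 0.28 e on C9 at the transition state of the trifluoroacetyl member.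

Where on the path do these saddle points stand? The transition state is late in both members. Where does the step end? The reaction energy in electronic energy between the separate, relaxed molecules of the two sides at ωB97M-V/def2-TZVP//B3LYP-D3(BJ)/def2-SVP in the gas phase for the trifluoroacetyl member, 11.0 kcal/mol, is lower than that for the 1,3-dioxolan-2-yl member, 15.3 kcal/mol. How far does the barrier comparison hang on the level? The barrier in electronic energy above the reactant at its lowest located minimum at B3LYP-D3(BJ)/def2-SVP in the gas phase for the 1,3-dioxolan-2-yl member, 32.4 kcal/mol, is higher than that for the trifluoroacetyl member, 30.4 kcal/mol.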